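`N#CC[N:3]=[N+:1]=[N-:7].COC(OC)/[CH:2]=[CH:5]\C`

Two bonds have to be made, and I name them now. N3-C2 forms. N7-C5 forms. I find no bond drawn as breaking outright. Two drawn double bonds give way: C2-C5 drops to a single bond, and N3-N1 drops to a single bond. I write the whole change down, so that I can read from it: `N#CC[N:3]=[N+:1]=[N-:7].COC(OC)/[CH:2]=[CH:5]\C>>COC(OC)[C@@H:2]1[N:3](CC#N)[N:1]=[N:7][C@@H:5]1C`.

As drawn, from left to right, this step is a 1,3-dipolar cycloaddition of an azide to an alkene.

Now the atoms, one by one. The chain N3, N1, N7 is the azide. N1 carries the formal positive charge and N7 the formal negative charge. N3 is the nitrogen bonded to the methylene carbon, and that methylene carbon carries the cyano group. The alkene is C2 and C5. C2 carries the carbon with two methoxy groups. C5 carries the methyl group. So each end of the azide chain meets one alkene carbon: N3 goes to C2, and N7 goes to C5.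

I check that against the drawn product. It holds a five-membered ring of N3, N1, N7, C5 and C2. N3 is now bonded to three atoms: N1, C2 and the methylene carbon. N1 and N7 are drawn with a double bond in the ring. The formal charges on N1 and N7 are gone.

That settles the structures. I want numbers now, and I fix the terms for them. The level is B3LYP-D3(BJ)/def2-SVP in the gas phase, the energies are given in electronic energy and a barrier is counted from the complex of the two partners, unless something else is named. By bond order is meant the Wiberg bond order in the IAO basis.

The atoms to watch are N3 and C2 on one side, N7 and C5 on the other. At 2% of the stretch of the path in which the bonds change, the electronic energy at B3LYP-D3(BJ)/def2-SVP in the gas phase is 10.6 kcal/mol above the complex of the two partners, with N3-C2 at 2.57 Å (bond order 0.05), N7-C5 at 2.56 Å (0.06).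

Where does the transition state lie? The transition state comes at 43% of the stretch of the path in which the bonds change.

How far have the bond changes come at that point? Judged by how far the bond changes have come at the transition state, 35% on average (under 40% early, over 60% late), the transition state is early; the per cent of the stretch says where it lies on the way, which is another measure.

How high does that transition state stand? The calculation gives a barrier of 19.6 kcal/mol above the complex of the two partners, in electronic energy at B3LYP-D3(BJ)/def2-SVP in the gas phase. Beside it stands a barrier of 23.6 kcal/mol above the complex of the two partners, in electronic energy at ωB97M-V/def2-TZVP//B3LYP-D3(BJ)/def2-SVP in the gas phase.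

Along the path the bonds change in one stage.

I stay with the same four atoms and read them once again: N3 and C2, N7 and C5. At 98% of the stretch of the path in which the bonds change, the electronic energy at B3LYP-D3(BJ)/def2-SVP in the gas phase is 10.7 kcal/mol below the complex of the two partners, with N3-C2 at 1.64 Å (bond order 0.88), N7-C5 at 1.53 Å (0.95). At 98% of that stretch the path is not yet at its end: the energy there lies 12.4 kcal/mol above the minimum at the product end of the path. The step as a whole has a -23.1 kcal/mol reaction energy between the minima at the two ends of the path, in electronic energy at B3LYP-D3(BJ)/def2-SVP in the gas phase.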